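What bonds have to be made and broken in `C[N+:4](C)(C)[N-:6][C:2](=[O:7])[c:8]1ccc([N+](=O)[O-])cc1>>C[N:4](C)C.O=[N+]([O-])c1cc[c:8]([N:6]=[C:2]=[O:7])cc1`?

C8-N6 has to form, and C8-C2 and N6-N4 have to break. As drawn, from left to right, this step is a Curtius-type rearrangement of an N-acyl aminimide, the carbon group passing from the acyl carbon to nitrogen as the tertiary amine leaves.

Start from the left-hand structure, a single molecule. N4 carries three methyl groups and a formal positive charge, and its fourth bond goes to N6. N6 carries a formal negative charge and has two bonds, one to N4 and one to C2. C2 is a carbonyl carbon: it holds O7 by a double bond, and N6 and C8 by single bonds. C8 belongs to a six-membered benzene ring, and the ring carbon opposite C8 bears a nitro group. The opposite formal charges on N4 and N6 stand on neighbouring atoms.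

On the right stand two molecules. N4 has lost its bond to N6 and is the neutral nitrogen of the tertiary amine, bearing its three methyl groups. The new bond C8-N6 puts N6 directly on the ring, and C2-N6 rises to a double bond. N6 now has C8 and C2 as its neighbours and carries no formal charge. C2 has lost its ring neighbour and bears N6 and O7 alone, each by a double bond. The second product is an aryl isocyanate.

B3LYP-D3(BJ)/def2-SVP, gas phase, for energies, geometries and harmonic frequencies alike; in this class one molecule passes through the saddle point, and both barriers count from the reactant at its lowest located minimum. Vibrations keep half a quantum each even at absolute zero: the zero-point energy; its change on the way to the saddle point goes into the barrier. For this step the calculation gives 37.5 kcal/mol in electronic energy and 33.4 kcal/mol with zero-point energy: its correction is -4.1 kcal/mol. With 33 of the class's steps counted the median correction is -4.0 kcal/mol; four in five range from -4.2 kcal/mol to -3.9 kcal/mol; the step told here lies inside that range. For a further step of the class: its electronic barrier less 4.0 kcal/mol, margin 0.2 kcal/mol: enough in at least four of five counted steps. Tried on this step: 37.5 kcal/mol with 4.0 kcal/mol taken off comes to 33.5 kcal/mol; the calculation gives 33.4 kcal/mol: 0.1 kcal/mol off, inside the margin.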